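`[Pd+:6](<-[OH:4][B-:2]([c:5]1cccs1)(O)O)([c:1]1nn(C)c2cc(N/C(C)=C3/C(OC(=CC3=O)C)=O)ccc21)<-[P:3](C(C)(C)C)(C(C)(C)C)C`

Next to Pd6 sit an indazole ring through C1, the donor atom P3 and the hydroxyl oxygen O4 of a borate unit, as the step lays out: `[Pd+:6](<-[OH:4][B-:2]([c:5]1cccs1)(O)O)([c:1]1nn(C)c2cc(N/C(C)=C3/C(OC(=CC3=O)C)=O)ccc21)<-[P:3](C(C)(C)C)(C(C)(C)C)C>>[Pd:6]([c:1]1nn(C)c2c1ccc(N/C(C)=C1/C(=O)OC(=CC1=O)C)c2)([c:5]1cccs1)(<-[P:3](C(C)(C)C)(C)C(C)(C)C)<-[OH:4][B:2](O)O`. The phosphine is di-tert-butylmethylphosphine, bound through P3. The indazole also carries a methyl group on nitrogen and, through an amino link, a pyranone ring. On boron, B2 holds O4, two further hydroxyl groups and a thiophene ring. At the start C5 is bound to B2 and already reaches the fourth site on Pd6. The step is the transmetalation of an aryl boronate to palladium. Pd6-C5 forms and C5-B2 breaks. The end drawing keeps O4 on Pd6, with B2 now part of a neutral boric acid unit. A neural network potential named OrbMol v2 yielded the energies and structures.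

The forecaster read the drawing as a cationic square-planar palladium with the ring of Pd6, O4, B2 and C5 already assembled, the thienyl carbon leaning on the metal through its electron-rich face, and concluded that little reorganisation was needed. The step looked to the forecaster like a slide of C5 from boron to palladium, with the thiophene ring turning upright and boron relaxing from tetrahedral to trigonal while staying attached through O4. The forecaster took the Pd6-O4 bond to stay dative and roughly unchanged, held long by C1 opposite it. The electron-rich thiophene and the anionic borate seemed a very good nucleophile towards a cationic metal, which pointed to a low barrier, with P3 opposite C5 adding some resistance by weakening the forming bond. The collapse of the gas-phase zwitterion to a neutral complex with a strong palladium-carbon bond looked clearly downhill, though the forecaster tempered this with the two strongly donating carbons side by side, the weakly held boric acid and a start that already enjoyed some contact. The saddle point was placed fairly early to middling along the path.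

Now the calculation. The potential imitates ωB97M-V in def2-TZVPD. At the top of the barrier C5 stands opposite P3, and O4 opposite C1. Next, the bonds that carry the step. Pd6-C5 passes from 2.30 Å in the starting form to 2.13 Å at the top of the barrier and to 2.04 Å in the final form. C5-B2 is 1.66 Å in the starting form and 1.99 Å at the top of the barrier. Scoring the geometry forecast: the guess for the forming bond at the transition state, 2.17 Å, ended up 0.04 Å too long, and the guess for the breaking bond at the saddle point, 1.88 Å, ended up 0.11 Å too short. Then the bystanders around the metal. Pd6-O4 is 2.14 Å in the starting form and 2.17 Å at the top of the barrier. Pd6-C1 measures 1.96 Å at the top of the barrier, against 1.96 Å in the starting form and 1.95 Å in the final form. Pd6-P3 runs from 2.27 Å through 2.31 Å at the top of the barrier to 2.37 Å. At the top of the barrier the angle P3-Pd6-C5 is 179°, in the final form 175°.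

On to the energies. Counting starts at the first minimum, in gas-phase electronic energy. The path climbs to a saddle point 7.9 kcal/mol above the start. A single starting conformer underlies the barrier. The guess of 9.0 kcal/mol for the barrier came out 1.1 kcal/mol too high. The final form faces a return barrier of 10.1 kcal/mol. The step ends 2.2 kcal/mol below its start. For the end minus the start the guess was -14.0 kcal/mol, 11.8 kcal/mol too low. The remaining steps of the cycle were not computed.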